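On the alkyne `C[C:1]#[C:4]C(F)F`, C1 carries a methyl group and C4 carries a difluoromethyl group. The diazo compound `COc1ccc([CH:3]=[N+:7]=[N-:6])cc1` has a 4-methoxyphenyl group on C3, and its counterpart in this pair, `CC(C)(C)C=[N+]=[N-]`, has a tert-butyl group on that same carbon. Drawn out, the aryl reaction is `COc1ccc([CH:3]=[N+:7]=[N-:6])cc1.C[C:1]#[C:4]C(F)F>>COc1ccc([C@@H:3]2[N:7]=[N:6][C:4](C(F)F)=[C:1]2C)cc1`. C3-C1 and N6-C4 form in the same step, and a ring of five atoms closes. The group that varies sits on an atom that gains a bond.

The forecaster reasoned that the tert-butyl group would push electron density onto C3. It thought this group would give up no conjugation when C3 bends toward C1. The forecaster pictured the aryl ring as conjugated with the diazo carbon, and it reasoned that this stabilised the starting dipole. Bending C3 out of the aryl plane would give that stabilisation back, and the forecaster argued that this would outweigh the extra push from the methoxy ring. The forecaster concluded that the tert-butyl member would have the lower barrier, and it guessed the size of the gap too.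

The setting, unless another is named: electronic energy, ωB97M-V/def2-TZVP//B3LYP-D3(BJ)/def2-SVP, the gas phase, with a barrier measured from the complex of the two partners. On the order of the two barriers, the blind forecast that the tert-butyl member would have the lower barrier holds: the barrier in electronic energy above the complex of the two partners at ωB97M-V/def2-TZVP//B3LYP-D3(BJ)/def2-SVP in the gas phase for the 4-methoxyphenyl member, 20.4 kcal/mol, is higher than that for the tert-butyl member, 19.0 kcal/mol. The blind forecast of 2.0 kcal/mol for the gap by which the tert-butyl member would lie below the other, both barriers taken in electronic energy above the complex of the two partners at ωB97M-V/def2-TZVP//B3LYP-D3(BJ)/def2-SVP in the gas phase, came out 0.6 kcal/mol too large, which counts as a hit. Read from one member to the other, the barrier in electronic energy above the complex of the two partners at ωB97M-V/def2-TZVP//B3LYP-D3(BJ)/def2-SVP in the gas phase of the 4-methoxyphenyl member lies 1.4 kcal/mol above that of the tert-butyl member.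

Now the two transition states. Bond orders are Wiberg bond orders in the IAO basis and charges are IAO charges, at B3LYP-D3(BJ)/def2-SVP. The new bond on the carbon that carries the group is C3-C1. The tert-butyl member has C3-C1 at 2.30 Å at the transition state of the tert-butyl member, and the 4-methoxyphenyl member has C3-C1 at 2.27 Å at the transition state of the 4-methoxyphenyl member. For the other new bond and for the charges on the reacting atoms, the two members are about the same in the N6-C4 distance, the charge on C3, the charge on N6, the charge on C1 and the charge on C4, all at the transition state. As for the position along the path, the transition state is early in both members.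

The aryl reaction ends at `COc1ccc([C@@H]2N=NC(C(F)F)=C2C)cc1`, and the tert-butyl reaction ends at `CC1=C(C(F)F)N=N[C@H]1C(C)(C)C`. Between those end points and the starting complexes, the reaction energy in electronic energy between the minima at the two ends of the path at ωB97M-V/def2-TZVP//B3LYP-D3(BJ)/def2-SVP in the gas phase for the tert-butyl member, -54.8 kcal/mol, is lower than that for the 4-methoxyphenyl member, -49.3 kcal/mol.

For a second look at the barriers, the tert-butyl member shows a barrier of 18.6 kcal/mol in electronic energy above the complex of the two partners at B3LYP-D3(BJ)/def2-SVP in the gas phase for the tert-butyl member. Beside it, the 4-methoxyphenyl member shows a barrier of 19.4 kcal/mol in electronic energy above the complex of the two partners at B3LYP-D3(BJ)/def2-SVP in the gas phase for the 4-methoxyphenyl member.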